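Look at the reaction as drawn: `CS/[CH:4]=[CH:9]/[CH:5]=[CH2:1].FC(F)[CH:3]=[O:6]>>CS[C@H:4]1[CH:9]=[CH:5][CH2:1][O:6][C@@H:3]1C(F)F`. What sits on the reacting atoms? The diene `[CH2:1]=[CH:5]/[CH:9]=[CH:4]/SC` has a methylthio group on C4 and a bare methylene end at C1. The aldehyde brings C3 and O6, joined by its carbon-oxygen double bond. Two bonds form, C4-C3 and C1-O6, and a six-membered ring closes. The one change sits on C3, an atom that takes part in a new bond. It carries a difluoromethyl group in `O=CC(F)F` and a 2-chlorophenyl group in `O=Cc1ccccc1Cl`.

What would you guess from these drawings alone? The forecaster reasoned that C4 would attack C3 and that the barrier would depend on how electrophilic C3 is. It argued that the difluoromethyl group would pull density from the carbonyl and would offer no conjugation to lose. It expected the 2-chlorophenyl ring to stabilise the free aldehyde by conjugation and to give part of that up as C3 pyramidalises. It judged the whole ring a poorer activator than the two fluorines. The forecaster expected the difluoromethyl member to have the lower barrier and guessed a size for the gap.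

Now to the calculation: the level is ωB97M-V/def2-TZVP//B3LYP-D3(BJ)/def2-SVP in the gas phase, the energies are given in electronic energy and a barrier is counted from the separated molecules, unless something else is named. The members are compared by their exo transition states, and the endo ones are left out. The blind forecast that the difluoromethyl member would have the lower barrier holds: the barrier in electronic energy above the separated molecules at ωB97M-V/def2-TZVP//B3LYP-D3(BJ)/def2-SVP in the gas phase for the difluoromethyl member, 22.9 kcal/mol, is lower than that for the 2-chlorophenyl member, 26.6 kcal/mol. On the size of the gap, the blind forecast of 4.0 kcal/mol for the gap by which the difluoromethyl member would lie below the other, both barriers taken in electronic energy above the separated molecules at ωB97M-V/def2-TZVP//B3LYP-D3(BJ)/def2-SVP in the gas phase, came out 0.3 kcal/mol too large, which counts as a hit. What does the swap on C3 come to, then? The barrier in electronic energy above the separated molecules at ωB97M-V/def2-TZVP//B3LYP-D3(BJ)/def2-SVP in the gas phase of the difluoromethyl member lies 3.7 kcal/mol below that of the 2-chlorophenyl member. Take the level of the geometries alone, and the barrier in electronic energy above the separated molecules at B3LYP-D3(BJ)/def2-SVP in the gas phase for the difluoromethyl member, 14.7 kcal/mol, is lower than that for the 2-chlorophenyl member, 19.1 kcal/mol.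

Now open up each transition state. Charges are IAO charges and bond orders are Wiberg bond orders in the IAO basis, at B3LYP-D3(BJ)/def2-SVP. The group stands on C3. The bond to ask about next is C4-C3. How long is it? C4-C3 at the transition state of the difluoromethyl member, 2.15 Å, is shorter than that bond at the transition state of the 2-chlorophenyl member, 2.27 Å. And the other new bond, C1-O6, at the carbonyl oxygen? C1-O6 at the transition state of the difluoromethyl member, 1.97 Å, is longer than that bond at the transition state of the 2-chlorophenyl member, 1.80 Å. Where do the two saddle points lie along their paths? The transition state is central in both members. What charge sits on C3 itself? The charge on C3 at the transition state of the difluoromethyl member, 0.09 e, is more negative than that at the transition state of the 2-chlorophenyl member, 0.13 e. At the other reacting atoms, the two members are about the same in the charge on C4, the charge on C1 and the charge on O6, all at the transition state. Where does each path end? The reaction energy in electronic energy between the separate, relaxed molecules of the two sides at ωB97M-V/def2-TZVP//B3LYP-D3(BJ)/def2-SVP in the gas phase for the difluoromethyl member, -30.6 kcal/mol, is lower than that for the 2-chlorophenyl member, -24.8 kcal/mol.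

And the C4-C3 distance at the transition state: does it go along with the barrier?

In this pair the lower barrier in electronic energy above the separated molecules at ωB97M-V/def2-TZVP//B3LYP-D3(BJ)/def2-SVP in the gas phase goes with the shorter C4-C3 distance at the transition state.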